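At what point of its path does the saddle point of the step `Fc1cccc([N:6]=[N+:5]=[N-:2])c1.C[C:3]1=[CH:7]C1>>C[C@:3]12C[C@H:7]1[N:2]=[N:5][N:6]2c1cccc(F)c1` lie, and where does that place the step among others of its class?

Two bonds have to be made, N6-C3 and N2-C7, and two drop to single bonds, N6-N5 and C3-C7. The step drawn here, read from left to right, is a 1,3-dipolar cycloaddition of an azide to an alkene.

The azide is `[N-:2]=[N+:5]=[N:6]c1cccc(F)c1`, a phenyl ring with the azide chain on one ring carbon and a fluorine in the meta position to that carbon, so one ring carbon stands between the two substituted ones. The chain runs N6, N5, N2. N6 is bonded to the phenyl ring, N5 stands in the middle with a formal positive charge, and N2 is the free end with a formal negative charge.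

The alkene is `C[C:3]1=[CH:7]C1`, methylcyclopropene. Its double bond C3-C7 belongs to a three-membered ring whose third atom is a methylene carbon. C3 carries the methyl group and has no hydrogen; C7 carries one hydrogen. Both are bonded to the methylene carbon.

The product is `C[C@:3]12C[C@H:7]1[N:2]=[N:5][N:6]2c1cccc(F)c1`. The nitrogen that bears the phenyl ring, N6, is now bonded to the carbon that bears the methyl group, C3, and the free end of the chain, N2, is bonded to C7, the carbon that bears the hydrogen. A five-membered ring of C3, C7, N2, N5 and N6 results, and it shares C3-C7 with the three-membered ring, which is still there. In the product C3 is bonded to the methyl carbon, the methylene carbon, C7 and N6, while C7 is bonded to the methylene carbon, C3, N2 and its hydrogen.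

The bond between N2 and N5 is drawn double on both sides, and the product as drawn carries no formal charges. Every link between atoms in the two reactants is still present in the product, since nothing here comes apart. At the saddle point the reacting atoms N6, N5, N2, C7 and C3 form a ring of five atoms.

Counted from the complex of the two partners, the energies are electronic, at B3LYP-D3(BJ)/def2-SVP in the gas phase; how far a bond has come is measured by the share made of its change in Wiberg bond order from end to end of the path. This step's barrier is 15.5 kcal/mol and its reaction energy -45.0 kcal/mol. At the saddle point N6-C3 measures 2.33 Å (bond order 0.21) and N2-C7 measures 2.18 Å (bond order 0.29). The 434 steps of its class, computed alike, have a median of 35% for how far the two forming bonds have come at the saddle point, and eight of ten lie between 26% and 39%; here it is 25% on the mean: this step lies at the lower edge of that span, within a point of its end. Of these steps the half with a reaction energy of -21.0 kcal/mol or under has its saddle points at a median of 34%, the other half at 37%: in this class the bonds have come less far at the saddle points of the more downhill steps; this step is of the more downhill half. Its class beside two others computed alike, in the order of their median reaction energies; each gives that median and the median of how far the bonds have come at the saddle points: a retro-Diels-Alder loss of dinitrogen from the bicyclic adduct of an azine and an alkene, 196 steps: -35.2 kcal/mol, 39%; this step's class, 434 steps: -21.0 kcal/mol, 35%; a Diels-Alder reaction of an azine with an alkene, 210 steps: -7.0 kcal/mol, 42%. Eight of ten or more of the steps of this step's class keep within 9 points of its median; allow for as much on a next step of the class; less far the more downhill that next step is. At the more reliable ωB97M-V/def2-TZVP the median reaction energy for the Diels-Alder reaction of an azine with an alkene would be about -13 kcal/mol in place of -7.0 kcal/mol.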